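`c1ccc([C:5]#[N+:3][CH2-:7])cc1.C[C@@H](Br)[CH:4]=[O:2]`

Question: which bonds are new and which are gone on the product side of this step, and what stands at its reacting atoms?

A phenyl group sits on C5 of the nitrile ylide, and a carbon bearing bromine and a methyl group sits next to C4 of the aldehyde: `c1ccc([C:5]#[N+:3][CH2-:7])cc1.C[C@@H](Br)[CH:4]=[O:2]>>C[C@@H](Br)[C@@H:4]1[C:5](c2ccccc2)=[N:3][CH2:7][O:2]1`. The step drawn here, read from left to right, is a 1,3-dipolar cycloaddition of a nitrile ylide to a carbonyl group.

The left side holds two molecules. In the ylide, C5, N3 and C7 stand in a row: C5 is joined to N3 by a triple bond, N3 carries a formal positive charge, and C7, a methylene end, carries a formal negative charge. The aldehyde brings C4, which bears one hydrogen, and O2, the carbonyl oxygen. The right side holds one molecule, `C[C@@H](Br)[C@H:4]1[O:2][CH2:7][N:3]=[C:5]1c1ccccc1`, with a five-membered ring made of C4, C5, N3, C7 and O2. Two bonds form: C5-C4 and C7-O2. The C4-O2 double bond drops to a single bond, and no link between two atoms is gone outright. The carbon-nitrogen triple bond of the ylide is drawn double in the ring, and the product is drawn with no formal charges. C4 is drawn as a new stereocentre with a defined configuration, directly beside the stereocentre that bears the bromine.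

The class is one in which two molecules become one; each reaction energy is the difference between the separate, relaxed molecules of the two sides: what the product side has, less what the reactant side has; a single level serves throughout, B3LYP-D3(BJ)/def2-SVP in the gas phase, for geometries and harmonic frequencies too; free energies are for ideal gases at 298.15 K, each species at 1 atm. The correction of this step is +20.1 kcal/mol: its reaction energy is -57.4 kcal/mol in electronic energy and -37.3 kcal/mol in free energy. The entropy term alone comes to +15.7 kcal/mol: the product is one molecule where two moved and turned freely, and that motion is now vibration; zero-point energy and thermal enthalpy make up the other +4.4 kcal/mol of the correction. Over 22,021 computed steps of every class in which two molecules become one (up to 28 non-hydrogen atoms), +18.1 kcal/mol is the median correction, and from +16.1 kcal/mol to +19.7 kcal/mol lie four in five; for a similar step of a class not counted here: add 18.1 kcal/mol to its electronic reaction energy; margin 2.0 kcal/mol. That count is mostly of cycloadditions, though, and a whole class of any kind can lie outside its margin, often at about 15 kcal/mol. Set apart as this class, 51 counted steps show a median correction of +19.9 kcal/mol, with +18.4 kcal/mol to +20.6 kcal/mol for four in five; this step's own correction lies inside that range. With the class known, add 19.9 kcal/mol to a further step's electronic reaction energy to get the one in free energy, with a margin of 1.5 kcal/mol, that range's farthest reach from its median; such a margin covers the correction alone and says nothing of how accurate either reaction energy is. Worked on this step, the rule by the count of molecules gives -39.3 kcal/mol; computed: -37.3 kcal/mol; 2.0 kcal/mol apart, inside the count's margin of 2.0 kcal/mol. With the class's median instead, -57.4 kcal/mol plus 19.9 kcal/mol makes -37.5 kcal/mol, 0.2 kcal/mol away from the computed -37.3 kcal/mol, inside the class's margin of 1.5 kcal/mol; here the class's rule comes nearer.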